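`Cl[C:1]1=[CH:4][CH:9]=[CH:2]C1.COC(=O)[C:7](F)=[CH2:3]`

Let us put the bonds on the board. C1-C7 forms and C2-C3 forms. C1-C4 drops to a single bond, C9-C2 drops to a single bond, and C7-C3 drops to a single bond, while C4-C9 rises to a double bond. The diene is `Cl[C:1]1=[CH:4][CH:9]=[CH:2]C1`, a five-membered ring with chlorine on C1, and its partner is `[CH2:3]=[C:7](F)C(=O)OC`, which carries fluorine and the ester group on C7 and has C3 as a methylene end. The product is `COC(=O)[C@]1(F)C[C@H]2C=C[C@]1(Cl)C2`. At the saddle point the reacting atoms form a ring of six atoms, and the approach we are drawing is the exo one, with the diene s-cis.

Now we ask how high this saddle point lies, and at once we have to ask further: high in which kind of energy, and counted from where? We fix a convention before anything else: what follows is electronic energy at ωB97M-V/def2-TZVP on geometries from B3LYP-D3(BJ)/def2-SVP in the gas phase wherever nothing else is named, with each barrier counted from the separated molecules. With that settled, the calculation finds a barrier in electronic energy above the separated molecules at ωB97M-V/def2-TZVP//B3LYP-D3(BJ)/def2-SVP in the gas phase that comes to 13.4 kcal/mol.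

We walk through the kinds of energy from here. Zero-point energy is the vibrational energy that a molecule keeps even in its ground vibrational state. For our step, going from electronic energy to electronic energy with zero-point energy at B3LYP-D3(BJ)/def2-SVP in the gas phase raises the barrier, counted from the separated molecules, by 1.6 kcal/mol. The thermal terms come next, and going from electronic energy to enthalpy at B3LYP-D3(BJ)/def2-SVP in the gas phase moves the barrier, counted from the separated molecules, by 1.0 kcal/mol, which counts as about the same. What does the free energy do to the same saddle point? With harmonic frequencies throughout, we get a barrier in free energy (harmonic, 1 atm) above the separated molecules at ωB97M-V/def2-TZVP//B3LYP-D3(BJ)/def2-SVP in the gas phase that comes to 29.0 kcal/mol. Treating the low modes after Grimme, we obtain a barrier in free energy (low modes after Grimme, 1 atm) above the separated molecules at ωB97M-V/def2-TZVP//B3LYP-D3(BJ)/def2-SVP in the gas phase that comes to 29.3 kcal/mol. Then the standard state: back with the harmonic treatment, we write down a barrier in free energy (harmonic, 1 M) above the separated molecules at ωB97M-V/def2-TZVP//B3LYP-D3(BJ)/def2-SVP in the gas phase that comes to 27.1 kcal/mol.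

That leaves the starting point of the count. The two partners form a complex on their way to the saddle point, and this complex is a zero of its own. Counting from it, the computed result is a barrier in electronic energy above the complex of the two partners at ωB97M-V/def2-TZVP//B3LYP-D3(BJ)/def2-SVP in the gas phase that comes to 19.4 kcal/mol. In free energy, at the same standard state as just now, we have a barrier in free energy (harmonic, 1 M) above the complex of the two partners at ωB97M-V/def2-TZVP//B3LYP-D3(BJ)/def2-SVP in the gas phase that comes to 22.9 kcal/mol. How far apart do the two zeros lie at the level of the geometries? There, counted from the complex of the two partners the barrier in electronic energy at B3LYP-D3(BJ)/def2-SVP in the gas phase is 9.0 kcal/mol higher than counted from the separated molecules. The depth of the complex is no sharp number here: in a double-zeta basis close partners borrow each other's basis functions, and that lowers both the complex and the transition state by a few kcal/mol against the separated molecules.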